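Where between its two ends does the transition state of `COc1c[c:4](=[O:6])[nH:1]cn1.[OH2:5]>>COc1c[c:4]([OH:6])[n:1]cn1.[OH2:5]` lie? As drawn, from left to right, this step is a tautomerisation by a 1,3-proton shift over one relay molecule. Partner A is `COc1c[c:4](=[O:6])[nH:1]cn1`, which bears N1, C4, O6 and H1, and partner B is `[OH2:5]`, which bears H5 and O5. Partner A is a six-membered ring with two nitrogens and a methoxy group. In it H1 sits on N1, and C4, the neighbour of N1, carries O6 as a carbonyl oxygen. Partner B contributes O5, which bears H5.

Comparing the two sides of the drawing, H1-O5 and O6-H5 form, while H1-N1 and O5-H5 break. C4-O6 drops to a single bond. Two hydrogens change places here: O5 gives up H5 and takes on H1. N1 ends with no hydrogen, and O6 ends as a hydroxyl oxygen on C4.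

The drawing leaves several matters open. Does the path pass through an intermediate, with one hydrogen in transit while the other stays put? Which of the two new bonds has come further at the saddle point, and which of the two breaking bonds? Which partner gives up charge?

On the computed path, the path has a single stage. The saddle point on it has a single imaginary frequency of 1434i cm-1. The optimised structure there shows 1.17 Å for H1-O5 and 1.29 Å for O6-H5 and 1.36 Å for H1-N1 and 1.16 Å for O5-H5 at the transition state. The bond orders are of Wiberg's kind, in the IAO basis and the charges are IAO charges, at B3LYP-D3(BJ)/ma-def2-SVP (with p functions on hydrogen). Among the new bonds, H1-O5 is further along than O6-H5 at the transition state. Here H1-O5 has covered 59% of the way to its product bond order at the transition state, and O6-H5 has covered 43% of the way to its product bond order. Among the breaking bonds, at the transition state, O5-H5 is less advanced than H1-N1. Here H1-N1 has covered 58% of the way to its product bond order at the transition state, and O5-H5 has covered 42% of the way to its product bond order.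

What of H5, the hydrogen that moves from O5 to O6? Along the path O6-H5 and O5-H5 change together. So much for the bonds one by one. The four forming and breaking bonds have made 51% of their change in bond order on average at the transition state, and the transition state is central. As for the charge, partner B has given up 0.07 e of charge at the transition state, and partner A has taken up 0.07 e of charge at the transition state.

How high is the step? Here the level is ωB97M-V/def2-TZVP//B3LYP-D3(BJ)/ma-def2-SVP (with p functions on hydrogen) in a conductor-like polarizable continuum model of water, energies are told in free energy (low modes after Grimme, 1 M) and a barrier is measured from the complex of the two partners, save where something else is named; the geometries were optimised in that medium too. The climb comes out, in the calculation, as a barrier of 13.2 kcal/mol in free energy (low modes after Grimme, 1 M) above the complex of the two partners at ωB97M-V/def2-TZVP//B3LYP-D3(BJ)/ma-def2-SVP (with p functions on hydrogen) in a conductor-like polarizable continuum model of water. What does it cost to bend each partner into shape? Computed for the two partners apart, the electronic distortion energy of partner B at B3LYP-D3(BJ)/ma-def2-SVP (with p functions on hydrogen) in a conductor-like polarizable continuum model of water, 15.2 kcal/mol, is smaller than that of partner A, 36.4 kcal/mol. Where does the step end? The computed path closes with a reaction energy of 3.5 kcal/mol in free energy (low modes after Grimme, 1 M) between the minima at the two ends of the path at ωB97M-V/def2-TZVP//B3LYP-D3(BJ)/ma-def2-SVP (with p functions on hydrogen) in a conductor-like polarizable continuum model of water.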